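Bonds to make and break in `C/[CH:4]=[CH:8]/[CH2:3][O:7]/[CH:2]=[CH:5]\c1ccc(C#N)cc1>>C[C@@H:4]([CH:8]=[CH2:3])[C@@H:5](c1ccc(C#N)cc1)[CH:2]=[O:7]`: C5-C4 forms and O7-C3 breaks. Reading the two drawings further, C2-O7 rises to a double bond, and C3-C8 rises to a double bond. C5-C2 drops to a single bond, and C8-C4 drops to a single bond.

The step drawn here, read from left to right, is a Claisen-type [3,3]-sigmatropic rearrangement of an allyl vinyl or allyl aryl ether, sulfide or amine.

Keep the atoms straight for later. In the reactant O7 links C3 and C2, C5 bears the benzene ring with the cyano group, and C4 bears the methyl group. In the product C5 and C4 are joined, C2 is the carbon of an aldehyde group, and C8 and C3 make up a terminal vinyl group. C5 now carries the ring, the aldehyde carbon and C4.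

The saddle point and the minima on both sides were optimised at B3LYP-D3(BJ)/def2-SVP in gas phase, and each further level is a single point on those geometries. At the saddle point the reacting atoms form a ring of six atoms, in a boat shape.

Open questions for this saddle point: how high is the barrier at each level, what reaction energy goes with each level, and how far does each barrier lie from the one at the geometry's own level?

Here the level is B3LYP-D3(BJ)/def2-SVP in the gas phase, energies are told in electronic energy and a barrier is measured from the reactant at its lowest located minimum, save where something else is named.

So, how high is the barrier? Level by level, on the geometries optimised at B3LYP-D3(BJ)/def2-SVP, the saddle point's and those of the minima on both sides, the barrier in electronic energy above the reactant at its lowest located minimum in the gas phase comes to 27.0 kcal/mol at B3LYP-D3(BJ)/def2-SVP, 25.1 kcal/mol at B3LYP-D3(BJ)/6-31G(d), 25.5 kcal/mol at B3LYP-D3(BJ)/def2-TZVP, 35.7 kcal/mol at M06-2X/6-31G(d), 35.8 kcal/mol at M06-2X/def2-TZVP and 33.6 kcal/mol at ωB97X-D/def2-TZVP.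

Now the two ends of the step. The calculation has a reaction energy that comes to -8.7 kcal/mol in electronic energy between the reactant and the product, each at its lowest located minimum at B3LYP-D3(BJ)/def2-SVP in the gas phase. Next comes a reaction energy that comes to -10.1 kcal/mol in electronic energy between the reactant and the product, each at its lowest located minimum at B3LYP-D3(BJ)/6-31G(d)//B3LYP-D3(BJ)/def2-SVP in the gas phase. Then comes a reaction energy that comes to -9.0 kcal/mol in electronic energy between the reactant and the product, each at its lowest located minimum at B3LYP-D3(BJ)/def2-TZVP//B3LYP-D3(BJ)/def2-SVP in the gas phase. The next entry in my notes is a reaction energy that comes to -11.0 kcal/mol in electronic energy between the reactant and the product, each at its lowest located minimum at M06-2X/6-31G(d)//B3LYP-D3(BJ)/def2-SVP in the gas phase. After that stands a reaction energy that comes to -9.6 kcal/mol in electronic energy between the reactant and the product, each at its lowest located minimum at M06-2X/def2-TZVP//B3LYP-D3(BJ)/def2-SVP in the gas phase. The final entry is a reaction energy that comes to -12.0 kcal/mol in electronic energy between the reactant and the product, each at its lowest located minimum at ωB97X-D/def2-TZVP//B3LYP-D3(BJ)/def2-SVP in the gas phase.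

Back to the barrier, and how far each level lies from the geometry's own, in the same order as the list above. To begin, going from B3LYP-D3(BJ)/def2-SVP to B3LYP-D3(BJ)/6-31G(d)//B3LYP-D3(BJ)/def2-SVP, in electronic energy in the gas phase, lowers the barrier, counted from the reactant at its lowest located minimum, by 1.9 kcal/mol. Next, going from B3LYP-D3(BJ)/def2-SVP to B3LYP-D3(BJ)/def2-TZVP//B3LYP-D3(BJ)/def2-SVP, in electronic energy in the gas phase, lowers the barrier, counted from the reactant at its lowest located minimum, by 1.5 kcal/mol. For the following entry, going from B3LYP-D3(BJ)/def2-SVP to M06-2X/6-31G(d)//B3LYP-D3(BJ)/def2-SVP, in electronic energy in the gas phase, raises the barrier, counted from the reactant at its lowest located minimum, by 8.7 kcal/mol. Then, going from B3LYP-D3(BJ)/def2-SVP to M06-2X/def2-TZVP//B3LYP-D3(BJ)/def2-SVP, in electronic energy in the gas phase, raises the barrier, counted from the reactant at its lowest located minimum, by 8.8 kcal/mol. And to close the list, going from B3LYP-D3(BJ)/def2-SVP to ωB97X-D/def2-TZVP//B3LYP-D3(BJ)/def2-SVP, in electronic energy in the gas phase, raises the barrier, counted from the reactant at its lowest located minimum, by 6.6 kcal/mol.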